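`C[C:3]1=[CH:7][CH:2]=[CH:4][C@H:9]1[Si:5](C)(C)C`

The bond to make is Si5-C4 and the bond to break is Si5-C9: the trimethylsilyl group leaves ring carbon C9 and lands on its neighbour C4. Drawn out, the reactant is `C[C:3]1=[CH:7][CH:2]=[CH:4][C@H:9]1[Si:5](C)(C)C`, a ring of five carbons with one saturated position. That position is C9, which holds one hydrogen and the silicon, and its ring neighbours are C3 and C4. Going round from C3, the ring runs through C7, C2 and C4 and back to C9. The two ring double bonds lie between C3 and C7 and between C2 and C4. C3 carries the ring's one methyl group, and this carbon is bonded directly to C9, the carbon that the silyl group leaves. C4, the carbon that receives the silyl group, carries one hydrogen and no other group. The silicon carries three methyl groups, and they travel with it.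

The ring's double bonds have to move in the same step. C9-C3 rises to a double bond and C2-C7 rises to a double bond, while C4-C2 drops to a single bond and C7-C3 drops to a single bond.

The product is `C[C:3]1=[CH:9][C@H:4]([Si:5](C)(C)C)[CH:2]=[CH:7]1`, again a ring of five carbons with two ring double bonds. C4 is now the saturated position, holding one hydrogen and the trimethylsilyl group, with C9 and C2 as its ring neighbours. C9 keeps its hydrogen and now stands between the silyl-bearing C4 and the methyl-bearing C3. The methyl group stays on C3. In the reactant the silyl and methyl groups sit on adjacent ring carbons; in the product one ring carbon, C9, separates them.

This reaction's class has a card, which rests on 43 reactions of our own computing; each is, as drawn, a [1,5]-sigmatropic shift of a silyl group around a cyclopentadiene ring, and has a path that joins its two ends; all of them are computed here along the path that moves the silyl group from the saturated ring carbon to the neighbouring ring carbon on the side away from the ring's other group, and start from a 5-(dimethylsilyl)cyclopentadiene with a group at position 1, a 5-silylcyclopentadiene with a group at position 1 or a 5-(trimethylsilyl)cyclopentadiene with a group at position 1. At ωB97M-V/def2-TZVP//B3LYP-D3(BJ)/def2-SVP in the gas phase, all energies are electronic; a barrier counts from the minimum at the reactant end of the path. From 12.3 kcal/mol to 14.3 kcal/mol run the middle eight tenths of the card's barriers; the median of all is 12.8 kcal/mol. As an estimate for a member left out, the median of the others has a mean absolute error of 0.7 kcal/mol; for 91% of the members it lies within two kcal/mol. The card's estimate for this reaction, made without it, comes to 12.8 kcal/mol. The barrier from the calculation itself is 14.0 kcal/mol. This barrier lies inside the span in which eight of ten of the card's barriers lie. The estimate is 1.2 kcal/mol too low; this miss is about as large as the card's mean error, 0.7 kcal/mol. At the saddle point, Si5-C4 measures 2.14 Å to 2.20 Å in eight of ten of the card's reactions, 2.15 Å by the card's estimate and 2.19 Å in the calculation; Si5-C9 measures 2.14 Å to 2.19 Å in eight of ten of the card's reactions, 2.16 Å by the card's estimate and 2.19 Å in the calculation. The saddle point is central, judged by how far the bond changes have come.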